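Which bonds change in the step `CC(C)/[CH:8]=[S+:7]/[O-:2].CS(=O)(=O)[C:5](C)=[CH2:9]>>CC(C)[C@@H:8]1[S:7][O:2][CH2:9][C@:5]1(C)S(C)(=O)=O`, and what barrier does it have?

Two bonds have to be made, C8-C5 and O2-C9; C8-S7 and C5-C9 each drop to a single bond, and no bond is drawn as broken outright. The step drawn here, read from left to right, is a 1,3-dipolar cycloaddition of a sulfine (a thiocarbonyl oxide) to an alkene.

The sulfine is `CC(C)/[CH:8]=[S+:7]/[O-:2]`. Its C8 carries one hydrogen and an isopropyl group and is doubly bonded to S7. S7 bears the formal positive charge, and O2, attached to S7 alone, bears the formal negative charge. S7-O2 is drawn as a single bond on both sides of the arrow. The alkene is `[CH2:9]=[C:5](C)S(C)(=O)=O`. Its C5 carries a methyl group and a methylsulfonyl group, and its C9 is a methylene end with two hydrogens. The new bonds join O2 to the methylene end C9 and C8 to the substituted carbon C5. At the saddle point the reacting atoms C8, S7, O2, C9 and C5 form a ring of five atoms, and the transition state is endo.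

The product `CC(C)[C@@H:8]1[S:7][O:2][CH2:9][C@:5]1(C)S(C)(=O)=O` is a saturated five-membered ring, running S7, O2, C9, C5, C8 and back to S7, and it carries no formal charges. In this ring C8 bears its hydrogen and its isopropyl group, C5 bears its methyl and methylsulfonyl groups and no hydrogen, C9 is a methylene group between O2 and C5, and S7 has two neighbours, C8 and O2. C8 and C5 are drawn as stereocentres.

Counted from the complex of the two partners: electronic energies, gas phase, geometries from B3LYP-D3(BJ)/def2-SVP throughout. From the separated molecules this step's barrier at B3LYP-D3(BJ)/def2-SVP reads 1.4 kcal/mol; they first bind to a complex 13.9 kcal/mol below them, and from that complex the barriers here are counted. The depth of the complex is no sharp number here: in a double-zeta basis close partners borrow each other's basis functions, and that lowers both the complex and the transition state by a few kcal/mol against the separated molecules. From B3LYP-D3(BJ)/def2-SVP to B3LYP-D3(BJ)/def2-TZVP this step's barrier goes from 15.3 kcal/mol to 22.5 kcal/mol: by +7.2 kcal/mol. For that change the class's median is +5.7 kcal/mol over 450 steps computed alike; eight of ten lie between +4.5 kcal/mol and +6.9 kcal/mol; this step lies over the upper end of that span. A next step of this class computed alike: its barrier at B3LYP-D3(BJ)/def2-SVP plus the class's median, give or take 1.2 kcal/mol, is what to expect at B3LYP-D3(BJ)/def2-TZVP: it held in eight of ten or more of these steps. This step's own sum, 21.0 kcal/mol, misses its barrier at B3LYP-D3(BJ)/def2-TZVP by 1.5 kcal/mol: more than the allowance; without the median added the miss is 7.2 kcal/mol; this step is one of the 450 steps counted.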